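In the step `Clc1ccccc1[N+:6](=[CH2:7])[CH-:4]/[CH:2]=[CH:9]\[CH3:1]>>Clc1ccccc1[N:6]([CH3:7])/[CH:4]=[CH:2]\[CH:9]=[CH2:1]`, an ortho-chlorophenyl group sits on the nitrogen N6, which also bears the methylene carbon C7 and the ylide carbon C4, and a methyl group, C1, sits on the vinyl carbon C9.

The step drawn here, read from left to right, is a [1,6] shift of hydrogen from a methyl group, cis to the dipole on the far carbon of the vinyl group, to the methylene end of a vinyl azomethine ylide, giving an N-methyl-1-aminodiene.

On the reactant side, N6 carries the formal positive charge and a double bond to C7, while C4, joined to N6 by a single bond, carries the formal negative charge and one hydrogen. C4 is bonded to C2, and a cis double bond joins C2 to C9. On the product side the molecule is a neutral diene: N6 has three single bonds, to the aryl ring, to C4 and to C7, and neither formal charge remains. H1 passes from C1 to C7: the H1-C7 bond is new and the H1-C1 bond is gone. C7, a methylene carbon in the reactant, belongs to a methyl group on N6 in the product, and C1 is the terminal methylene carbon of the diene. N6-C7 drops to a single bond. C2-C4 rises to a double bond, drawn cis, with N6 and C9 on the same side of it. C9-C2 drops to a single bond, and C1-C9 rises to a double bond.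

By reaction energy is meant the difference between the reactant and the product, each at its lowest located minimum; the comparison is of electronic energies in the gas phase; both levels are run on one set of geometries, from B3LYP-D3(BJ)/def2-SVP. This step's reaction energy reads -28.2 kcal/mol at M06-2X/def2-TZVP and -29.6 kcal/mol at ωB97M-V/def2-TZVP: a shift of -1.4 kcal/mol. In this class, with 127 steps counted, the shift has a median of -1.7 kcal/mol, eight of ten from -2.6 kcal/mol to -1.0 kcal/mol; this step, one of those counted, lies inside that span. For a further step of this class, the class's rule gives that step's reaction energy at ωB97M-V/def2-TZVP as the one at M06-2X/def2-TZVP less 1.7 kcal/mol, with a margin of 0.9 kcal/mol (how far that span reaches from its median); it is the shift's spread that the margin measures: how near either level comes to the true value is another matter; the margin, 0.9 kcal/mol, is more than half of the median's 1.7 kcal/mol: the rule tells which way the reaction energy shifts rather than by how much. On this step: -28.2 kcal/mol less 1.7 kcal/mol gives -29.9 kcal/mol; the value computed at ωB97M-V/def2-TZVP is -29.6 kcal/mol, 0.3 kcal/mol away, inside the margin; without the median shift the two values lie 1.4 kcal/mol apart.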